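`CC/[CH:8]=[N+:5](/C)[O-:6].C[C:1]#[C:3]CC#N>>CC[C@@H:8]1[N:5](C)[O:6][C:3](CC#N)=[C:1]1C`

`CC(=O)/[CH:8]=[N+:5](/C)[O-:6].C[C:1]#[C:3]CC#N>>CC(=O)[C@H:8]1[N:5](C)[O:6][C:3](CC#N)=[C:1]1C`

Read from left to right, both reactions drawn here are of one class: each is a 1,3-dipolar cycloaddition of a nitrone to an alkyne.

Single change between the two structures: the group on C8, an ethyl group in the ethyl member and an acetyl group in the acetyl member. The alkyne and the rest of the nitrone are identical, so what comes next applies to both reactions.

Nitrone: C8 carries one hydrogen and is double-bonded to N5. N5 has a methyl group and a formal positive charge, and O6 is bonded to N5 with a formal negative charge. Alkyne: C1 and C3 are the triply bonded carbons, C1 with a methyl group, C3 with a methylene that carries the cyano group.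

Two bonds form, C8-C1 and O6-C3. C8-N5 drops to a single bond and C1-C3 drops to a double bond. No bond breaks in the drawing.

Note to self on position: the varied group stands directly on C8, a reacting atom, and C8 is one end of the new bond C8-C1.

Products: each has a ring of five atoms, O6, N5, C8, C1 and C3, with the double bond between C1 and C3 and no formal charges left. C8 is now a saturated ring carbon and a stereocentre.

The kind of energy and the medium stay the same throughout: electronic energy, in the gas phase; a barrier means, for both members, the height above the separated molecules; gaps of 1.0 kcal/mol or less are left uncalled; the geometries come from B3LYP-D3(BJ)/def2-SVP for both levels.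

The barriers at B3LYP/def2-SVP are 17.0 kcal/mol for the ethyl member and 16.4 kcal/mol for the acetyl member: the two lie 0.6 kcal/mol apart, too close to call.

For the ethyl member the barrier at B3LYP-D3(BJ)/def2-SVP is 8.7 kcal/mol, for the acetyl member it is 6.5 kcal/mol; the gap is 2.2 kcal/mol, and the lower barrier is the acetyl member's.

The change from B3LYP/def2-SVP to B3LYP-D3(BJ)/def2-SVP moves the ethyl member's barrier by -8.3 kcal/mol and the acetyl member's by -9.9 kcal/mol: the gap (the acetyl member's barrier less the ethyl member's) goes from -0.6 kcal/mol to -2.2 kcal/mol and so moves by 1.6 kcal/mol.

Over 266 counted pairs, made of 274 reactions of this class, the same change of level moves a barrier by 7.4 kcal/mol in the median and a pair's gap by 0.6 kcal/mol, sizes without sign; eight of ten gaps move by 1.1 kcal/mol or less; where the gap is called at B3LYP/def2-SVP, in 181 pairs, the order holds at B3LYP-D3(BJ)/def2-SVP in 157, turns in 2 and is too close to call in 22; this pair is one of those counted.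

Where a further pair of the class comes in, carry the gap over from B3LYP/def2-SVP to B3LYP-D3(BJ)/def2-SVP unchanged and allow 1.1 kcal/mol, which covers eight cases of ten; the barriers themselves move at least twice as far: 7.4 kcal/mol in the median against 0.6 kcal/mol; what is counted is what the change of level does to a pair's gap, not the error of either level.

Here the gap moves by 1.6 kcal/mol, which is beyond the allowance of 1.1 kcal/mol; the order of the two is too close to call at B3LYP/def2-SVP and called at B3LYP-D3(BJ)/def2-SVP, with the acetyl member the lower.

How often such an estimate holds was counted on some computed cases of the class; for further cases it may hold less often.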